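Question: which bonds change in the step `COc1cccc([C:4]2=[C:6](Cl)[CH2:2][C:1](=[O:3])[CH2:9]2)c1>>COc1cccc([C:4]([C:6](Cl)=[CH2:2])=[CH2:9])c1.[C-:1]#[O+:3]`, and how high is its barrier?

Two bonds break, C2-C1 and C9-C1, and no bond forms between atoms that are unbonded in the reactant. Both breaking bonds end at C1, the carbonyl carbon, which is double-bonded to O3. Reading the reactant atom by atom gives the rest. C4, C6, C2, C1 and C9 make up a five-membered ring, and the one carbon-carbon double bond of that ring is C6-C4. C6 bears the chlorine, C4 bears the methoxyphenyl group, and C2 and C9 are the methylene carbons on either side of the carbonyl group. With C2-C1 and C9-C1 broken, C1 and O3 leave the ring as carbon monoxide, whose C1-O3 bond is drawn triple. C2 now needs a second bond to C6, and C9 needs a second bond to C4. C2-C6 rises to a double bond and C4-C9 rises to a double bond, while C6-C4 drops to a single bond. The ring is open: the carbon chain of the product runs C2, C6, C4, C9, with a methylene end at each terminus, the chlorine on C6 and the aryl group on C4. That product is the diene `[CH2:2]=[C:6](Cl)[C:4](=[CH2:9])c1cccc(OC)c1`, and it stands beside carbon monoxide, `[C-]#[O+]`. The aryl ring and its methoxy group lie outside all of these changes, and the carbon-chlorine bond at C6 stays as drawn. One molecule goes in and two come out, through a path with one saddle point. What remains is the height of that saddle point.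

No structure was relaxed in a solvent: each number there rests on single points at the gas-phase geometries and is set against the gas phase; energies are electronic, at B3LYP-D3(BJ)/def2-SVP, the barrier counted from the minimum at the reactant end of the path; 0.5 kcal/mol or less counts as about the same. The step runs from the five-membered ring to the open chain and carbon monoxide. For this step the calculation finds a barrier of 56.9 kcal/mol in the gas phase. With the conductor-like model, acetonitrile raises the barrier by 1.6 kcal/mol; toluene raises it by 0.9 kcal/mol. C1 keeps O3 throughout, and the pair leaves as one unit. With SMD, acetonitrile raises the barrier by 3.6 kcal/mol; toluene raises it by 3.2 kcal/mol. For toluene SMD leaves the barrier 2.3 kcal/mol above the conductor-like model's, the larger of the two gaps between the models. The charges are IAO charges. The labelled atoms are the ring atoms C1, C2, C4, C6 and C9 and the carbonyl oxygen O3; C2-C1 and C9-C1 break, C2-C6 and C4-C9 rise to double bonds, C6-C4 drops to a single bond, and C1-O3 goes from double to triple as drawn. Signs aside, the labelled atoms bear 0.42 e less charge at the transition state than at the reactant end of the path. Of every 100 steps computed alike whose labelled atoms bear over 0.10 e less charge, signs aside, at the transition state, acetonitrile in the conductor-like model lowers the barrier in 31, leaves it about the same in 35 and raises it in 34: this step is one of the 34 with the higher barrier; in SMD acetonitrile raises this step's barrier.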